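We start with the groups around the reacting atoms, so let us draw them: `C[C:3](=[O:9])[C:6](C(F)F)=[C:2]=[O:10].FC(F)(F)[CH:4]=[O:8]>>C[C:3]1=[C:6](C(F)F)[C:2](=[O:10])[O:8][C@H:4](C(F)(F)F)[O:9]1`. C3 carries a methyl group and is double-bonded to O9. C6 carries the difluoromethyl group, and C2 is the central ketene carbon with O10 on it. On the other molecule, C4 carries the trifluoromethyl group and a hydrogen and is double-bonded to O8.

As drawn, from left to right, this step is a [4+2] cycloaddition of an alpha-oxoketene with a carbonyl compound to a 1,3-dioxin-4-one.

We read the new bonds off the drawing: O9-C4 forms and C2-O8 forms. C3-C6 rises to a double bond. O9-C3 drops to a single bond, C6-C2 drops to a single bond, and C4-O8 drops to a single bond. The product, `CC1=C(C(F)F)C(=O)O[C@H](C(F)(F)F)O1`, holds a six-membered ring.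

How high should the climb be? From the structures one would expect C2 to be strongly electrophilic, and one would expect the trifluoromethyl group to do the same for C4. The forecaster reasoned that O8 should reach C2 cheaply and that O9 should close onto C4 readily. It reasoned that swapping the ketene and a weakened carbonyl for two strong carbon-oxygen single bonds should release energy, and it thought that ring reversion on heating should limit the gain.

Now we turn to the numbers. For what follows, the level is ωB97M-V/def2-TZVP//B3LYP-D3(BJ)/def2-SVP in the gas phase and the energies are given in electronic energy, unless something else is named; a barrier is counted from the separated molecules. The calculation finds a barrier in electronic energy above the separated molecules at ωB97M-V/def2-TZVP//B3LYP-D3(BJ)/def2-SVP in the gas phase that comes to 3.9 kcal/mol. The blind forecast of 10.0 kcal/mol for the barrier in electronic energy above the separated molecules at ωB97M-V/def2-TZVP//B3LYP-D3(BJ)/def2-SVP in the gas phase lies 6.1 kcal/mol over the calculated value.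

That is one number for this saddle point, and we can write others beside it. Next on the board comes a barrier in electronic energy with zero-point energy above the separated molecules at ωB97M-V/def2-TZVP//B3LYP-D3(BJ)/def2-SVP in the gas phase that comes to 5.7 kcal/mol. Enthalpy is the next rung, with a barrier in enthalpy above the separated molecules at ωB97M-V/def2-TZVP//B3LYP-D3(BJ)/def2-SVP in the gas phase that comes to 4.8 kcal/mol.

The free energy of activation is the free-energy gap between the saddle point and the starting point of the count, the quantity that governs the rate. Its plain harmonic form gives a barrier in free energy (harmonic, 1 atm) above the separated molecules at ωB97M-V/def2-TZVP//B3LYP-D3(BJ)/def2-SVP in the gas phase that comes to 21.4 kcal/mol. The low modes get their own treatment in a barrier in free energy (low modes after Grimme, 1 atm) above the separated molecules at ωB97M-V/def2-TZVP//B3LYP-D3(BJ)/def2-SVP in the gas phase that comes to 20.9 kcal/mol. A change of standard state gives a barrier in free energy (harmonic, 1 M) above the separated molecules at ωB97M-V/def2-TZVP//B3LYP-D3(BJ)/def2-SVP in the gas phase that comes to 19.5 kcal/mol. With both changes in place we write a barrier in free energy (low modes after Grimme, 1 M) above the separated molecules at ωB97M-V/def2-TZVP//B3LYP-D3(BJ)/def2-SVP in the gas phase that comes to 19.0 kcal/mol.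

Where do we count from? The path itself starts at a complex of the two partners. Counting from that minimum, we have a barrier in electronic energy above the complex of the two partners at ωB97M-V/def2-TZVP//B3LYP-D3(BJ)/def2-SVP in the gas phase that comes to 9.9 kcal/mol. The same zero carries a barrier in free energy (low modes after Grimme, 1 atm) above the complex of the two partners at ωB97M-V/def2-TZVP//B3LYP-D3(BJ)/def2-SVP in the gas phase that comes to 12.3 kcal/mol.

How far apart do the two zeros lie? Counted from the complex of the two partners the barrier in electronic energy at B3LYP-D3(BJ)/def2-SVP in the gas phase is 7.8 kcal/mol higher than counted from the separated molecules. Keep basis-set superposition in mind: with a double-zeta basis, partners that sit close use each other's basis functions, so the complex and the saddle point both come out a few kcal/mol too low relative to the separated molecules.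

Where does the step lead? The path shows a reaction energy in electronic energy between the minima at the two ends of the path at ωB97M-V/def2-TZVP//B3LYP-D3(BJ)/def2-SVP in the gas phase that comes to -29.7 kcal/mol. The path also shows a reaction energy in electronic energy between the minima at the two ends of the path at B3LYP-D3(BJ)/def2-SVP in the gas phase that comes to -29.3 kcal/mol. The step has a reaction energy in electronic energy between the separate, relaxed molecules of the two sides at ωB97M-V/def2-TZVP//B3LYP-D3(BJ)/def2-SVP in the gas phase that comes to -34.8 kcal/mol. The blind forecast of -24.0 kcal/mol for the reaction energy in electronic energy between the separate, relaxed molecules of the two sides at ωB97M-V/def2-TZVP//B3LYP-D3(BJ)/def2-SVP in the gas phase lies 10.8 kcal/mol over the calculated value.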